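`C[C@:5]1(c2ccncc2)[CH2:2][O:1][C:6]1=O>>C[C:5](c1ccncc1)=[C:6]=O.[CH2:2]=[O:1]`

`C[C@@:5]1(CC#N)[CH2:2][O:1][C:6]1=O>>C[C:5](CC#N)=[C:6]=O.[CH2:2]=[O:1]`

The two reactions shown share their class: either one, taken from left to right as drawn, is a [2+2] cycloreversion of a beta-lactone to a ketene and a carbonyl compound.

Both reactions share the same core: a four-membered ring of O1, C2, C5 and C6, with a carbonyl oxygen on C6, a methylene at C2 and a methyl group on C5. In each, this single molecule stands on the left-hand side, and two molecules stand on the right-hand side. One is formaldehyde, built from C2 and O1 and identical for the two members. The other is a ketene, built around C5 and C6. Two ring bonds are gone: C5-C2 breaks and O1-C6 breaks. The right-hand side has two double bonds that the left-hand side does not: C5-C6 rises to a double bond, and C2-O1 rises to a double bond. The one group changed is the second substituent on C5. In the 4-pyridyl member it is a 4-pyridyl ring, joined to C5 through a ring carbon. In the cyanomethyl member it is a cyanomethyl group, joined to C5 through its methylene carbon, which carries the cyano group. On both sides of each reaction this group sits directly on C5, an atom whose bonds change: a ring carbon on the left, the ketene carbon on the right.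

Neither kind of energy has structures of its own: structures and harmonic frequencies are those of B3LYP-D3(BJ)/def2-SVP; lower means further towards the negative; at 1.0 kcal/mol or less apart, two reaction energies are too close to call; what is compared throughout is the reaction energy at B3LYP-D3(BJ)/def2-SVP in the gas phase; either member's reaction energy is a difference between the separate, relaxed molecules of the two sides: right-hand side less left-hand side; free energy is meant at 298.15 K, with each molecule as an ideal gas at 1 atm; where one molecule becomes two, vibration is traded for the free motion of a further molecule, and the entropy so gained puts the reaction energy in free energy below the electronic one.

In electronic energy the 4-pyridyl member shows a reaction energy of 33.9 kcal/mol, the cyanomethyl member one of 39.4 kcal/mol, so that the 4-pyridyl member lies 5.5 kcal/mol lower.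

In free energy, 16.9 kcal/mol is computed as the reaction energy of the 4-pyridyl member, 21.8 kcal/mol as that of the cyanomethyl member; the two differ by 4.9 kcal/mol, with the 4-pyridyl member the lower.

The difference, the cyanomethyl member's reaction energy less the 4-pyridyl member's, is what a formal exchange would cost or give: the cyanomethyl member's reaction forwards together with the 4-pyridyl member's backwards.

The shifts from electronic energy to free energy are -17.0 kcal/mol (the 4-pyridyl member) and -17.6 kcal/mol (the cyanomethyl member): the difference goes from +5.5 kcal/mol to +4.9 kcal/mol, a change of 0.6 kcal/mol.

In this class, where 170 pairs of 138 reactions are counted, a pair's difference changes by a median of 0.6 kcal/mol, against 17.6 kcal/mol for a reaction energy alone, both as sizes; in eight pairs out of ten the change is 1.1 kcal/mol or less; of 136 pairs with a lower member in electronic energy, that member is still the lower in free energy in 124, the other one in none, and the call is too close in 12; this pair is one of the pairs counted for the class.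

Given a further pair from this class, take the difference in free energy to be its value in electronic energy: within 1.1 kcal/mol of that value eight times out of ten; in 124 of the 136 ranked pairs the lower member stays the same; single reaction energies are shifted at least twice as much, 17.6 kcal/mol against 0.6 kcal/mol in the median; the counts compare one setting with the other and give no verdict on the harmonic treatment.

Held against that rule, this pair's difference changes by 0.6 kcal/mol, within the rule's 1.1 kcal/mol; and the 4-pyridyl member keeps the lower reaction energy from electronic energy to free energy.

How often such an estimate holds was counted on some computed cases of the class; for further cases it may hold less often.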